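`CCc1ccc2[nH]cc([C:4](CC3CCCCC3)=[O:7])c(=O)c2c1.[IrH+:1]<-1<-2<-3<-45(<-[NH2:6]CC[N:5]5S(c5ccc(C)cc5)(=O)=O)<-[c]5(C)[c-]4(C)[c]1(C)[c]3([c]52C)C`

We begin at the board with what stays the same on both sides: the ethyl group on the quinolone core, the cyclohexylmethyl arm on C4, the tosyl group on N5. Here is the whole step, a quinolone ketone meeting an iridium hydride complex: `CCc1ccc2[nH]cc([C:4](CC3CCCCC3)=[O:7])c(=O)c2c1.[IrH+:1]<-1<-2<-3<-45(<-[NH2:6]CC[N:5]5S(c5ccc(C)cc5)(=O)=O)<-[c]5(C)[c-]4(C)[c]1(C)[c]3([c]52C)C>>CCc1ccc2[nH]cc([C@@H:4](CC3CCCCC3)[OH:7])c(=O)c2c1.[Ir+:1]<-1<-2<-3<-45(<-[c]6(C)[c]1(C)[c]2([c-]4(C)[c]36C)C)[N:5](CC[NH:6]5)S(c1ccc(C)cc1)(=O)=O`. The step is a transfer of two hydrogens, one from iridium and one from nitrogen, to a carbonyl group. At the start Ir1 bears pentamethylcyclopentadienyl and a tosylated ethylenediamine. On the metal we also read H1, and on N6 we read H6. The whole is neutral, as the charges drawn on the metal and on its ring cancel. The two molecules form a single complex at the start and at the end. As drawn, C4-H1 and O7-H6 form, and Ir1-H1 and N6-H6 break. The origin of structures and energies is a neural network potential named OrbMol v2. In the arrangement computed, the aromatic ring on C4 faces the ring ligand of Ir1.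

The forecaster was given the structures, the type of step, the method and a remark on the start, and no number. The forecaster reasoned that the sulfonyl group on N5 made the proton on N6 acidic and available, and pictured a concerted but uneven passage, hydride to C4 first, proton to O7 after it along a hydrogen bond from N6, with no ion pair on the way. It judged the ketone a poor acceptor, as C4 was conjugated with an electron-rich enaminone ring and reduction gave that conjugation up, while the neighbouring ring carbonyl withdrew a little and the cyclohexylmethyl arm added some crowding. It judged the contact between the aromatic ring and the ring ligand attractive, a help at the saddle point that offset part of this strain. Counting from a hydrogen-bonded minimum in the gas phase, it settled on a moderate barrier. It reasoned that the end, an unsaturated amido complex, had to pay for the lost iridium-hydrogen bond and the lost conjugation, yet the new alcohol could hydrogen-bond and the amido nitrogen could donate to the metal, and it expected a mildly uphill step. From an uphill step with a poor acceptor, it expected a somewhat late saddle point.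

Now the board fills up. OrbMol v2 aims to copy ωB97M-V/def2-TZVPD, and a small network taught at this level on similar steps corrected the electronic energies. We take the energies first. Values are gas-phase electronic energy, counted from the starting minimum. We read a climb of 22.5 kcal/mol to the saddle point. The start is one located arrangement of the partners, in one conformer, which need not be the lowest. The guess for the barrier, 11.0 kcal/mol, turned out 11.5 kcal/mol too low. The step ends 5.1 kcal/mol above its start, and we read a return barrier of 17.4 kcal/mol. The guess for the end minus the start, 5.0 kcal/mol, proved 0.1 kcal/mol too low. The electronic energies hold no zero-point energy, and a hydrogen moves in this step.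

We follow H1 first, from Ir1 to C4. Ir1-H1 moves from 1.60 Å in the starting form to 1.91 Å at the top of the barrier. The guess for Ir1-H1 at the transition state, 1.76 Å, ended up 0.15 Å too short. C4-H1 goes from 1.27 Å at the top of the barrier to 1.10 Å in the final form. For C4-H1 at the saddle the guess stood at 1.50 Å, 0.23 Å too long. The hydride still bridges metal and carbon at the saddle point, nearer to carbon, while the proton is on the move. Then H6 gets its turn, from N6 to O7. In the starting form N6-H6 is 1.02 Å, at the top of the barrier 1.11 Å. No length is given for O7-H6 at the transition state, where the method is less sure. In the final form O7-H6 is 0.98 Å. The carbonyl carbon and its oxygen come next. O7-C4 is 1.23 Å in the starting form, 1.32 Å at the top of the barrier and 1.42 Å in the final form. Now the metal and its diamine. In the starting form Ir1-N6 is 2.14 Å, at the top of the barrier 2.10 Å, in the final form 1.99 Å. Ir1-N5 is 2.12 Å in the starting form, 2.08 Å at the top of the barrier and 2.00 Å in the final form. Last come the angles at the hydrogens in flight. The angle Ir1-H1-C4 measures 150° at the top of the barrier, and the angle N6-H6-O7 is 164° at the top of the barrier. Just this step of the cycle was calculated.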